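Read as drawn, `C[Si](C)(C)[N:7]=[N+:9]=[N-:3].C/[CH:6]=[CH:4]/C=O>>C[Si](C)(C)[N:7]1[N:9]=[N:3][C@@H:6](C)[C@@H:4]1C=O` puts a trimethylsilyl group on N7, at one end of the azide chain, a methyl group on C6 and a formyl group on C4, at the two ends of the alkene. As drawn, from left to right, this step is a 1,3-dipolar cycloaddition of an azide to an alkene.

The azide, `C[Si](C)(C)[N:7]=[N+:9]=[N-:3]`, is an unbranched chain of three nitrogens, N7, N9 and N3. N7 carries the silicon atom, which in turn holds three methyl groups. N9, in the middle of the chain, bears the formal positive charge, and N3, at the free end, bears the formal negative charge; neither of these two nitrogens has a substituent. The other reactant, `C/[CH:6]=[CH:4]/C=O`, has its carbon-carbon double bond between C6 and C4. C6 holds one hydrogen and the methyl group. C4 holds one hydrogen and the formyl group, so the aldehyde carbon is bonded directly to an alkene carbon. The methyl and formyl groups are drawn trans across the double bond. Each end of the alkene therefore carries a different group, and the two ends of the azide differ as well: N7 is substituted and N3 is bare.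

The product, `C[Si](C)(C)[N:7]1[N:9]=[N:3][C@@H:6](C)[C@@H:4]1C=O`, tells which bonds have to change. N7-C4 forms, joining the silyl-bearing nitrogen to the formyl-bearing carbon. N3-C6 forms, joining the free end of the azide to the methyl-bearing carbon. N7-N9 drops to a single bond. C4-C6 drops to a single bond. N9-N3 is drawn as a double bond in the azide and in the product alike. No bond is marked as breaking outright. The formal charges of the azide are absent from the product, where every atom is drawn neutral. The ring of the product runs through N7, N9, N3, C6 and C4. The trimethylsilyl group stays on N7, the methyl group on C6 and the formyl group on C4, and the aldehyde carbon takes part in neither new bond. C4 and C6 are drawn in the product with defined configurations. At the transition state the formyl group's carbonyl is s-trans to the reacting carbon-carbon double bond, and the reacting atoms N7, N9, N3, C6 and C4 form a ring of five atoms.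

At B3LYP-D3(BJ)/def2-SVP in the gas phase: electronic energies, counted from the complex of the two partners; a bond's progress is the share made of its change in Wiberg bond order between the path's two ends. This step's barrier is 23.6 kcal/mol and its reaction energy -7.6 kcal/mol. The saddle point has N7-C4 at 2.10 Å (bond order 0.36) and N3-C6 at 1.99 Å (bond order 0.46). On the mean the two forming bonds have come 42% of their way at the saddle point; the 434 steps of its class computed alike show a median of 35%, eight of ten between 26% and 39%: this step lies over the upper end of that span. Of these steps the half with a reaction energy of -21.0 kcal/mol or under has its saddle points at a median of 34%, the other half at 37%: in this class the bonds have come less far at the saddle points of the more downhill steps; this step is of the less downhill half. Beside two other classes computed alike, from the most downhill on, each with its median reaction energy and the median of how far the bonds have come at its saddle points: 410 steps of the kind a 1,3-dipolar cycloaddition of a nitrile sulfide to an alkene: -33.6 kcal/mol, 27%; this step's own class, 434 steps: -21.0 kcal/mol, 35%; 128 steps of the kind a loss of dihydrogen from a five-membered ring (a 1,4-elimination across the ring): +10.1 kcal/mol, 47%. On a next step of this step's class allow for 9 points to either side of the class's median: eight of ten or more of its steps lie within that; less far the more downhill that next step is. At the more reliable ωB97M-V/def2-TZVP the median reaction energy for the 1,3-dipolar cycloaddition of a nitrile sulfide to an alkene would be about -44 kcal/mol in place of -33.6 kcal/mol.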